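`COC(OC)[C:8]#[N+:4][S-:3].CS[CH:7]=[CH2:2]`

I start with the bonds. C8-C2 has to form, and S3-C7 has to form. C2-C7 drops to a single bond. C8-N4 is drawn triple on the left and double on the right. Nothing on my list breaks outright. Five atoms carry these changes: C8, N4, S3, C7 and C2.

Here is the step as drawn: `COC(OC)[C:8]#[N+:4][S-:3].CS[CH:7]=[CH2:2]>>COC(OC)[C:8]1=[N:4][S:3][C@@H:7](SC)[CH2:2]1`.

The step drawn here, read from left to right, is a 1,3-dipolar cycloaddition of a nitrile sulfide to an alkene.

I read the left partner now: `COC([C:8]#[N+:4][S-:3])OC`. Its chain runs from S3 through N4 to C8. S3 carries a formal negative charge and N4 a formal positive one. C8 bears the carbon with the two methoxy groups. The right partner is `[CH2:2]=[CH:7]SC`. C7 carries the methylthio group. C2 is a methylene end. So C8 must bond to the methylene end, and S3 must bond to the carbon with the sulfur substituent.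

The product is `COC(OC)[C:8]1=[N:4][S:3][C@@H:7](SC)[CH2:2]1`. Its ring has five members. In that ring N4 stands between C8 and S3, and C2 and C7 make up the other side. C7 keeps the methylthio group. C8 keeps the carbon with the two methoxy groups.

That settles the structures. I fix my terms for the path now. Barriers are counted from the complex of the two partners; unless something else is named they are given in electronic energy, in the gas phase, at B3LYP-D3(BJ)/def2-SVP. Bond orders are Wiberg bond orders in the IAO basis and charges are IAO charges.

Where does the transition state lie? The transition state lies at 25% of the stretch of the path in which the bonds change. I watch C8-C2 and S3-C7 there. At 25% of the stretch of the path in which the bonds change the electronic energy at B3LYP-D3(BJ)/def2-SVP in the gas phase is 8.3 kcal/mol above the complex of the two partners, with C8-C2 at 2.13 Å (bond order 0.33), S3-C7 at 3.13 Å (0.17).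

How high is the barrier? The calculation gives a barrier in electronic energy above the complex of the two partners at B3LYP-D3(BJ)/def2-SVP in the gas phase that comes to 8.3 kcal/mol. Beside it stands a barrier in electronic energy above the complex of the two partners at ωB97M-V/def2-TZVP//B3LYP-D3(BJ)/def2-SVP in the gas phase that comes to 13.5 kcal/mol.

How far have the bond changes come at this saddle point? Judged by how far the bond changes have come, the transition state is early.

Which of C8-C2 and S3-C7 has come further there? At the transition state, S3-C7 is less advanced than C8-C2.

Do C8-C2 and S3-C7 change together or one after the other? Along the path C8-C2 changes before S3-C7.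

Where does each of them reach the middle of its change? C8-C2 reaches half of its change at 33% of the stretch of the path in which the bonds change, and S3-C7 reaches half of its change at 55% of that stretch.

Now S3-C7 is the bond I follow, with C8-C2 beside it. At 74% of the stretch of the path in which the bonds change the electronic energy at B3LYP-D3(BJ)/def2-SVP in the gas phase is 15.1 kcal/mol below the complex of the two partners, with C8-C2 at 1.54 Å (bond order 0.94), S3-C7 at 2.49 Å (0.63). The point at 74% of that stretch is not the path's end: its energy stands 25.3 kcal/mol above the minimum at the product end of the path. The step has a reaction energy of -40.4 kcal/mol in electronic energy between the minima at the two ends of the path at B3LYP-D3(BJ)/def2-SVP in the gas phase. With the geometries unchanged, a better level, ωB97M-V/def2-TZVP, gives this step a reaction energy of -48.7 kcal/mol.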